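Look at what sits on the reacting carbons in `COC[C:3]1=[CH:6][C:9](=O)[C@H:1]1F>>COC/[C:3]([CH:6]=[C:9]=O)=[CH:1]\F`. The reactant is a four-membered ring. C1 carries a fluorine and a hydrogen and stands right beside the carbonyl carbon C9. C3, the other neighbour of C1, carries a methoxymethyl group. C6 carries one hydrogen and shares the ring double bond with C3.

The step drawn here, read from left to right, is an electrocyclic ring opening of a cyclobutenone to a vinylketene. Read from left to right, the C9-C1 bond breaks, C9-C6 rises to a double bond, C3-C1 rises to a double bond, and C6-C3 drops to a single bond.

The forecaster reasoned that the cost would lie in stretching C9-C1 while the pi electrons shift, offset by the opening of the small ring. It reasoned that the fluorine on C1 should rotate outward and should help the transition state, so that the barrier should sit below that of the same ring without fluorine. The forecaster thought the methoxymethyl group would hardly change the barrier. The forecaster argued that making a ketene would spend part of the energy freed by opening the ring, so it expected the step to be moderately downhill at most. The forecaster judged that fluorine on a double-bonded carbon would trim that a little further.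

For the numbers, unless something else is named, an energy here is an electronic energy at ωB97M-V/def2-TZVP on geometries from B3LYP-D3(BJ)/def2-SVP in the gas phase, and a barrier is counted from the reactant at its lowest located minimum. The calculation finds a 25.5 kcal/mol barrier in electronic energy above the reactant at its lowest located minimum at ωB97M-V/def2-TZVP//B3LYP-D3(BJ)/def2-SVP in the gas phase. The blind forecast of 26.0 kcal/mol for the barrier in electronic energy above the reactant at its lowest located minimum at ωB97M-V/def2-TZVP//B3LYP-D3(BJ)/def2-SVP in the gas phase came out 0.5 kcal/mol too high, which counts as a hit.

A synthetic chemist wants to know what this climb looks like in the other kinds of energy. Zero-point energy comes first, with a 23.9 kcal/mol barrier in electronic energy with zero-point energy above the reactant at its lowest located minimum at ωB97M-V/def2-TZVP//B3LYP-D3(BJ)/def2-SVP in the gas phase. Enthalpy is next, with a 23.9 kcal/mol barrier in enthalpy above the reactant at its lowest located minimum at ωB97M-V/def2-TZVP//B3LYP-D3(BJ)/def2-SVP in the gas phase. Free energy then gives a 23.9 kcal/mol barrier in free energy (harmonic, 1 atm) above the reactant at its lowest located minimum at ωB97M-V/def2-TZVP//B3LYP-D3(BJ)/def2-SVP in the gas phase. Changing the standard state brings a 23.9 kcal/mol barrier in free energy (harmonic, 1 M) above the reactant at its lowest located minimum at ωB97M-V/def2-TZVP//B3LYP-D3(BJ)/def2-SVP in the gas phase.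

The low-mode treatment after Grimme places each vibration's entropy between that of a harmonic oscillator and that of a free rotor, closer to the rotor the softer the vibration, while zero-point energy and enthalpy stay harmonic. With that treatment the saddle point stands at a 24.0 kcal/mol barrier in free energy (low modes after Grimme, 1 atm) above the reactant at its lowest located minimum at ωB97M-V/def2-TZVP//B3LYP-D3(BJ)/def2-SVP in the gas phase. Its version for the other standard state is a 24.0 kcal/mol barrier in free energy (low modes after Grimme, 1 M) above the reactant at its lowest located minimum at ωB97M-V/def2-TZVP//B3LYP-D3(BJ)/def2-SVP in the gas phase.

The minimum at the reactant end of the path is a starting point of its own, and it carries a 25.5 kcal/mol barrier in electronic energy above the minimum at the reactant end of the path at ωB97M-V/def2-TZVP//B3LYP-D3(BJ)/def2-SVP in the gas phase.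

Now for where the step leads. The step shows a reaction energy of -2.7 kcal/mol in electronic energy between the separate, relaxed molecules of the two sides at ωB97M-V/def2-TZVP//B3LYP-D3(BJ)/def2-SVP in the gas phase. The blind forecast of -7.0 kcal/mol for the reaction energy in electronic energy between the separate, relaxed molecules of the two sides at ωB97M-V/def2-TZVP//B3LYP-D3(BJ)/def2-SVP in the gas phase came out 4.3 kcal/mol too low. The path shows a reaction energy of -0.5 kcal/mol in electronic energy between the minima at the two ends of the path at ωB97M-V/def2-TZVP//B3LYP-D3(BJ)/def2-SVP in the gas phase. The path also shows a reaction energy of -4.4 kcal/mol in electronic energy between the minima at the two ends of the path at B3LYP-D3(BJ)/def2-SVP in the gas phase.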